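In `FC(F)(F)[C:7]#[N+:1][S-:6].C[C:5](C)=[N:4]C1CC1>>C[C:5]1(C)[C:7](C(F)(F)F)=[N:1][S:6][N:4]1C1CC1`, C7 carries a trifluoromethyl group and is triple-bonded to N1, which bears the positive formal charge and binds S6, the atom with the negative one. On the other partner, C5 carries two methyl groups and is double-bonded to N4, which bears a cyclopropyl group. Two new bonds must form, C7-C5 and S6-N4, and they close a five-membered ring of C5, C7, N1, S6 and N4. C5-N4 drops to a single bond. C7-N1 is drawn triple on the left and double on the right. The step drawn here, read from left to right, is a 1,3-dipolar cycloaddition of a nitrile sulfide to an imine. This way round is one of two ways in which these two partners could add; calculation alone does not settle which way such partners take in an experiment.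

The saddle point and the minima on both sides were optimised at B3LYP-D3(BJ)/def2-SVP in gas phase, and every other level in this paragraph is a single point on those geometries. How high is the barrier at each level, what reaction energy comes with it, and how far does each barrier differ from that of the geometry's own level? Unless something else is named, barriers are counted from the separated molecules and given in electronic energy, in the gas phase, at B3LYP-D3(BJ)/def2-SVP. The geometry's own level opens the series: the calculation finds a barrier of 7.4 kcal/mol above the separated molecules, in electronic energy at B3LYP-D3(BJ)/def2-SVP in the gas phase and a reaction energy that comes to -36.2 kcal/mol between the separate, relaxed molecules of the two sides, in electronic energy at B3LYP-D3(BJ)/def2-SVP in the gas phase.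

Three levels that share one functional and differ in basis set come next. The first of them brings a barrier of 12.5 kcal/mol above the separated molecules, in electronic energy at M06-2X/6-31G(d)//B3LYP-D3(BJ)/def2-SVP in the gas phase and a reaction energy that comes to -43.6 kcal/mol between the separate, relaxed molecules of the two sides, in electronic energy at M06-2X/6-31G(d)//B3LYP-D3(BJ)/def2-SVP in the gas phase. From B3LYP-D3(BJ)/def2-SVP to M06-2X/6-31G(d)//B3LYP-D3(BJ)/def2-SVP the barrier, counted from the separated molecules, rises by 5.1 kcal/mol; both barriers are in electronic energy in the gas phase. The second of the three has a barrier of 12.2 kcal/mol above the separated molecules, in electronic energy at M06-2X/6-311+G(d,p)//B3LYP-D3(BJ)/def2-SVP in the gas phase and a reaction energy that comes to -43.1 kcal/mol between the separate, relaxed molecules of the two sides, in electronic energy at M06-2X/6-311+G(d,p)//B3LYP-D3(BJ)/def2-SVP in the gas phase. From B3LYP-D3(BJ)/def2-SVP to M06-2X/6-311+G(d,p)//B3LYP-D3(BJ)/def2-SVP the barrier, counted from the separated molecules, rises by 4.8 kcal/mol; both barriers are in electronic energy in the gas phase. The third yields a barrier of 14.9 kcal/mol above the separated molecules, in electronic energy at M06-2X/def2-TZVP//B3LYP-D3(BJ)/def2-SVP in the gas phase and a reaction energy that comes to -41.9 kcal/mol between the separate, relaxed molecules of the two sides, in electronic energy at M06-2X/def2-TZVP//B3LYP-D3(BJ)/def2-SVP in the gas phase. From B3LYP-D3(BJ)/def2-SVP to M06-2X/def2-TZVP//B3LYP-D3(BJ)/def2-SVP the barrier, counted from the separated molecules, rises by 7.5 kcal/mol; both barriers are in electronic energy in the gas phase.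

Two other functionals remain, each paired with the basis set of that third level. One single point on the same geometries returns a barrier of 10.9 kcal/mol above the separated molecules, in electronic energy at PBE0-D3(BJ)/def2-TZVP//B3LYP-D3(BJ)/def2-SVP in the gas phase and a reaction energy that comes to -42.8 kcal/mol between the separate, relaxed molecules of the two sides, in electronic energy at PBE0-D3(BJ)/def2-TZVP//B3LYP-D3(BJ)/def2-SVP in the gas phase. From B3LYP-D3(BJ)/def2-SVP to PBE0-D3(BJ)/def2-TZVP//B3LYP-D3(BJ)/def2-SVP the barrier, counted from the separated molecules, rises by 3.5 kcal/mol; both barriers are in electronic energy in the gas phase. The last level of the series supplies a barrier of 15.8 kcal/mol above the separated molecules, in electronic energy at ωB97X-D/def2-TZVP//B3LYP-D3(BJ)/def2-SVP in the gas phase and a reaction energy that comes to -40.8 kcal/mol between the separate, relaxed molecules of the two sides, in electronic energy at ωB97X-D/def2-TZVP//B3LYP-D3(BJ)/def2-SVP in the gas phase. From B3LYP-D3(BJ)/def2-SVP to ωB97X-D/def2-TZVP//B3LYP-D3(BJ)/def2-SVP the barrier, counted from the separated molecules, rises by 8.4 kcal/mol; both barriers are in electronic energy in the gas phase.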